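Step as drawn, for my own later use: `O=c1o[cH:4][cH:2][cH:7][cH:6]1.O=[N+]([O-])[CH:8]=[CH2:5]>>O=C1O[C@@H:4]2[CH:2]=[CH:7][C@H:6]1[CH2:5][C@@H:8]2[N+](=O)[O-]`.

The step drawn here, read from left to right, is a Diels-Alder reaction of a 2-pyrone with an alkene.

Two bonds to make: C6-C5 forms and C4-C8 forms, both between carbons, and no atom leaves either molecule. The drawn changes among the existing bonds come next. C2-C4 drops to a single bond. C6-C7 drops to a single bond. C7-C2 rises to a double bond. C5-C8 drops to a single bond.

On the left, the pyrone `O=c1[cH:6][cH:7][cH:2][cH:4]o1` is a six-membered ring of five carbons and one oxygen. C4 sits next to the ring oxygen, and C6 sits next to the carbonyl carbon. Its partner `[CH2:5]=[CH:8][N+](=O)[O-]` is nitroethene: C8 carries the nitro group and one hydrogen, while C5 is the methylene end.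

On the right, the single product `O=C1O[C@@H:4]2[CH:2]=[CH:7][C@H:6]1[CH2:5][C@@H:8]2[N+](=O)[O-]` is a bicyclic lactone with C4 and C6 as bridgeheads, each carrying one hydrogen. Three bridges of two atoms each link them: the ring oxygen with the carbonyl carbon, C2 with C7, and C8 with C5. C4, C6 and C8 are drawn as stereocentres.

The geometries come from B3LYP-D3(BJ)/def2-SVP and stay the same at both levels; the comparison is of electronic energies in the gas phase; a reaction energy is the difference between the separate, relaxed molecules of the two sides.

The reaction energy of this step is -18.7 kcal/mol at B3LYP/def2-SVP, -26.9 kcal/mol at B3LYP-D3(BJ)/def2-SVP: a shift of -8.2 kcal/mol.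

Among the 317 steps counted for this class, the median shift is -10.4 kcal/mol and eight of ten fall between -12.2 kcal/mol and -8.8 kcal/mol; among those counted, this step lies over that span.

For a further step of this class, the class's rule gives that step's reaction energy at B3LYP-D3(BJ)/def2-SVP as the one at B3LYP/def2-SVP less 10.4 kcal/mol, with a margin of 1.8 kcal/mol, as far as that span reaches from the median; the margin tells how well the one level can stand in for the other in this class, not how accurate either is.

Worked on this step, -18.7 kcal/mol less 10.4 kcal/mol makes -29.1 kcal/mol, against -26.9 kcal/mol at B3LYP-D3(BJ)/def2-SVP; the difference, 2.2 kcal/mol, is outside the margin.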